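The forecaster had the structures, the list of changing bonds, the level and the medium, and it had no number of the calculation. The step as drawn is `C=[C:9](C)[CH:7](C)[CH:6](C)[CH:4]=O>>C/[CH:6]=[CH:7]\C.C=[C:9](C)[CH:4]=O`. The chain runs C9, C7, C6, C4 through single bonds. C9 carries a methyl group and a methylene end by a double bond, C7 and C6 each carry a methyl group, and C4 is the carbonyl carbon with its oxygen at the end of the chain. In the step C9-C4 forms, C7-C9 and C6-C4 break, and C7-C6 rises to a double bond. The four carbons are the reacting atoms, and the changing bonds join them in a ring of four atoms. The double bond at C9 and the carbon-oxygen double bond at C4 are absent from that list. C7 and C6 leave as the alkene `C/C=C\C`, while C9 and C4 stay joined in `C=C(C)C=O`.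

The forecaster reasoned that a four-centre exchange lacked the orbital phase match of a six-centre pericyclic step. It expected a climb set by that lack. The adjacent pi systems on C9 and C4 and the methyl groups on C6 and C7 should soften the climb only a little. The forecaster reasoned that C7-C9 and C6-C4 were both ordinary carbon-carbon single bonds of similar type. Both should therefore stretch substantially and to a similar extent. It mistook the vinylic C7-C9 for an allylic bond, and expected it to be slightly longer than C6-C4. The forecaster assumed near-equal progress of breaking and forming. The transition state should therefore sit centrally along the path.

The energy comes next. Unless something else is named, an energy here is an electronic energy at B3LYP-D3(BJ)/def2-SVP in the gas phase, and a barrier is counted from the minimum at the reactant end of the path. For this step the calculation gives a 79.7 kcal/mol barrier in electronic energy above the minimum at the reactant end of the path at B3LYP-D3(BJ)/def2-SVP in the gas phase. The blind forecast of 52.0 kcal/mol for the barrier in electronic energy above the minimum at the reactant end of the path at B3LYP-D3(BJ)/def2-SVP in the gas phase was 27.7 kcal/mol too low. The same path carries a 13.0 kcal/mol reaction energy in electronic energy between the minima at the two ends of the path at B3LYP-D3(BJ)/def2-SVP in the gas phase. The path has a single stage, and its transition state has a single imaginary frequency of 878i cm-1.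

The geometry of the two breaking bonds comes one bond at a time. The optimised structures have C7-C9 at 1.52 Å at the reactant end of the path and C7-C9 at 2.11 Å at the transition state. The forecast of 2.20 Å for C7-C9 was 0.09 Å too long, which counts as a hit. The other breaking bond has C6-C4 at 1.52 Å at the reactant end of the path and C6-C4 at 1.65 Å at the transition state. The forecast of 2.15 Å for C6-C4 was 0.50 Å too long. For the forming bond, the path runs through C9-C4 at 1.72 Å to C9-C4 at 1.48 Å at the product end of the path.

Lengths leave open how the electrons are shared out among these bonds. Bond orders are Wiberg bond orders in the IAO basis and charges are IAO charges. The forming bond and the two breaking bonds, in that order, carry a bond order of 0.68 for C9-C4 at the transition state, a bond order of 0.34 for C7-C9 and a bond order of 0.75 for C6-C4. The bond between the two methyl-bearing carbons has a bond order of 1.11 for C7-C6. Atom C9 carries a charge of 0.03 e on C9 at the reactant end of the path and a charge of -0.03 e on C9 at the transition state. Its new partner C4 carries a charge of 0.27 e on C4 at the reactant end of the path and a charge of 0.21 e on C4 at the transition state. On the alkene side, C7 carries a charge of -0.09 e on C7 at the reactant end of the path and a charge of 0.04 e on C7 at the transition state. Its neighbour C6 carries a charge of -0.14 e on C6 at the reactant end of the path and a charge of -0.16 e on C6 at the transition state.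

The last question is where the transition state stands on the path. C9-C4 stands at 66% of its change in bond order, and C7-C9 stands at 66% of its change in bond order. For the remaining bond, C6-C4 stands at 23% of its change in bond order. Progress is thus less even than the forecaster assumed, with the breaking of C6-C4 lagging behind the forming of C9-C4. The three forming and breaking bonds have made 52% of their change in bond order on average. The blind forecast that the transition state would be central holds: this is a central transition state.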